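`C[C:10]#[N+:4][N-:1][C:5](c1ccccc1F)=[C:3](C)[CH3:9]`

A: The bonds to name are H9-C10, which forms, and H9-C9, which breaks, in `C[C:10]#[N+:4][N-:1][C:5](c1ccccc1F)=[C:3](C)[CH3:9]>>C/[CH:10]=[N:4]/[N:1]=[C:5](/c1ccccc1F)[C:3](C)=[CH2:9]`.

B: That moves one hydrogen. What else differs between the two drawings?

A: C9-C3 rises to a double bond, C5-N1 rises to a double bond, and C3-C5 drops to a single bond. N4-C10 is drawn triple on the left and double on the right. N4 carries a formal plus and N1 a formal minus in the reactant, and the drawn product has no formal charges.

B: And how do the atoms connect between the carbon that gives up H9 and the carbon that takes it?

A: Walk along the chain: C9, C3, C5, N1, N4, C10. The fluorinated aryl ring stays on C5, one methyl group stays on C3, and another stays on C10.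

B: Then what do we call this step?

A: The step drawn here, read from left to right, is a [1,6] shift of hydrogen from a methyl group, cis to the dipole on the far carbon of the vinyl group, to the nitrile carbon of an N-vinyl nitrile imine, giving an azine. This shift is one of two rival steps of this nitrile imine, and this calculation does not show it to beat the other, ring closure to a 4H-pyrazole.

B: Leave the rival aside. How high is the saddle point of this shift, from which zero is it counted, and what becomes of the number when the level or the medium changes?

A: We need a convention for the count. Unless something else is named, barriers are counted from the reactant at its lowest located minimum and given in electronic energy, in the gas phase, at ωB97M-V/def2-TZVP//B3LYP-D3(BJ)/def2-SVP. The shift then carries a barrier of 25.1 kcal/mol above the reactant at its lowest located minimum, in electronic energy at ωB97M-V/def2-TZVP//B3LYP-D3(BJ)/def2-SVP in the gas phase.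

B: Is there another starting point on this path?

A: Yes, the minimum at the reactant end stands as a starting point of its own. The same saddle point carries a barrier of 21.6 kcal/mol above the minimum at the reactant end of the path, in electronic energy at ωB97M-V/def2-TZVP//B3LYP-D3(BJ)/def2-SVP in the gas phase.

B: Now hold the geometries and vary the level. What comes out?

A: One set of structures, the saddle point and the minima on both sides as optimised at B3LYP-D3(BJ)/def2-SVP, gives a barrier in electronic energy above the reactant at its lowest located minimum in the gas phase of 22.8 kcal/mol at B3LYP-D3(BJ)/def2-SVP, 26.4 kcal/mol at M06-2X/def2-TZVP, 22.4 kcal/mol at PBE0-D3(BJ)/def2-TZVP, 24.1 kcal/mol at ωB97X-D/def2-SVP and 25.1 kcal/mol at ωB97M-V/def2-TZVP.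

B: And how does each compare with the level of the geometries themselves?

A: Take them in turn. From B3LYP-D3(BJ)/def2-SVP to M06-2X/def2-TZVP//B3LYP-D3(BJ)/def2-SVP the barrier, counted from the reactant at its lowest located minimum, rises by 3.6 kcal/mol; both barriers are in electronic energy in the gas phase. Next, from B3LYP-D3(BJ)/def2-SVP to ωB97X-D/def2-SVP//B3LYP-D3(BJ)/def2-SVP the barrier, counted from the reactant at its lowest located minimum, rises by 1.3 kcal/mol; both barriers are in electronic energy in the gas phase. Then, from B3LYP-D3(BJ)/def2-SVP to PBE0-D3(BJ)/def2-TZVP//B3LYP-D3(BJ)/def2-SVP the barrier, counted from the reactant at its lowest located minimum, moves by 0.4 kcal/mol: the two values count as about the same; both barriers are in electronic energy in the gas phase.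

B: The reactant has those formal charges on N4 and N1. What happens to the barrier in a continuum medium?

A: Start with the polar pair of models. At B3LYP-D3(BJ)/def2-SVP, in electronic energy, a conductor-like polarizable continuum model of acetonitrile in place of the gas phase moves the barrier, counted from the reactant at its lowest located minimum, by 0.8 kcal/mol: the two values count as about the same. Beside it, at B3LYP-D3(BJ)/def2-SVP, in electronic energy, the SMD (solvation model based on density) continuum model of acetonitrile in place of the gas phase moves the barrier, counted from the reactant at its lowest located minimum, by 0.5 kcal/mol: the two values count as about the same. The other solvent comes next. At B3LYP-D3(BJ)/def2-SVP, in electronic energy, a conductor-like polarizable continuum model of toluene in place of the gas phase moves the barrier, counted from the reactant at its lowest located minimum, by 0.3 kcal/mol: the two values count as about the same. Alongside that, at B3LYP-D3(BJ)/def2-SVP, in electronic energy, the SMD (solvation model based on density) continuum model of toluene in place of the gas phase moves the barrier, counted from the reactant at its lowest located minimum, by 0.2 kcal/mol: the two values count as about the same.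

B: Where does the step lead, once the azine has formed?

A: The step has a reaction energy that comes to -22.8 kcal/mol between the minima at the two ends of the path, in electronic energy at B3LYP-D3(BJ)/def2-SVP in the gas phase. The step shows a reaction energy that comes to -28.4 kcal/mol between the minima at the two ends of the path, in electronic energy at ωB97M-V/def2-TZVP//B3LYP-D3(BJ)/def2-SVP in the gas phase.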